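`C=C[N:8]=[N+:9]=[N-:6].COC(C[C:2]#[CH:3])OC>>C=C[n:8]1[n:9][n:6][c:2](CC(OC)OC)[cH:3]1`

`C[N:8]=[N+:9]=[N-:6].COC(C[C:2]#[CH:3])OC>>COC(C[c:2]1[n:6][n:9][n:8](C)[cH:3]1)OC`

The two reactions shown share their class: either one, taken from left to right as drawn, is a 1,3-dipolar cycloaddition of an azide to an alkyne.

Same in both: the alkyne partner `[CH:3]#[C:2]CC(OC)OC`, whose triple bond joins C2 and C3, with a hydrogen on C3 and, on C2, a methylene carrying a carbon with two methoxy groups. Also the same: what the two sides of each reaction hold. The left-hand side has two separate molecules, this alkyne and an azide whose nitrogen chain runs N8, N9, N6, with a formal plus on N9 and a formal minus on N6. The vinyl member's azide is `C=C[N:8]=[N+:9]=[N-:6]`, the methyl member's `C[N:8]=[N+:9]=[N-:6]`. The right-hand side has one molecule, with a five-membered ring of N8, N9, N6, C2 and C3 and no formal charges. New on the right-hand side: the bonds N8-C3 and N6-C2. Nothing is gone as a connection: atoms bonded on the left are still bonded on the right. The one changed group stands on N8: a vinyl group in the vinyl member, a methyl group in the methyl member. On the left-hand side it sits on the end of the azide chain. On the right-hand side it sits on the ring atom N8, directly on one end of the new bond N8-C3.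

At neither level is a structure relaxed again: reactants and products stand as optimised at B3LYP-D3(BJ)/def2-SVP; lower means more negative or less positive, and a lower member is named only where the two differ by more than 1.0 kcal/mol; the reaction energies compared are electronic ones, for the gas phase; one definition serves both members: right-hand side less left-hand side, taken between the separate, relaxed molecules of the two sides.

The vinyl member has a reaction energy of -67.9 kcal/mol at B3LYP/def2-SVP, the methyl member one of -71.7 kcal/mol, so that the methyl member lies 3.8 kcal/mol lower.

At B3LYP-D3(BJ)/def2-SVP the vinyl member shows a reaction energy of -73.8 kcal/mol, the methyl member one of -77.1 kcal/mol: a difference of 3.3 kcal/mol, and the methyl member lies lower.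

The methyl member's reaction energy less the vinyl member's equals the energy of an exchange on paper, in which the methyl member's reaction runs forwards and the vinyl member's backwards.

Between B3LYP/def2-SVP and B3LYP-D3(BJ)/def2-SVP the shifts in reaction energy are -5.9 kcal/mol for the vinyl member, -5.4 kcal/mol for the methyl member; the difference reads -3.8 kcal/mol at B3LYP/def2-SVP and -3.3 kcal/mol at B3LYP-D3(BJ)/def2-SVP and so changes by 0.5 kcal/mol.

For this class the count runs over 697 pairs, which draw on 504 reactions: the median sizes are 6.4 kcal/mol for the shift of a reaction energy and 0.5 kcal/mol for the change of a difference; in eight pairs out of ten the change stays at 1.0 kcal/mol or less; a lower member can be named at B3LYP/def2-SVP in 446 pairs: at B3LYP-D3(BJ)/def2-SVP the same member is lower in 388, the other in 4, and the call is too close in 54; this pair was itself counted for the class.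

If a further pair from the class is to be judged, take the difference at B3LYP-D3(BJ)/def2-SVP to be its value at B3LYP/def2-SVP: within 1.0 kcal/mol of that value eight times out of ten; in 388 of the 446 ranked pairs the lower member stays the same; one reaction energy alone shifts by 6.4 kcal/mol in the median, at least double the 0.5 kcal/mol of a difference; the 1.0 kcal/mol reflects how the differences scatter, not how accurate either level is.

For this pair the rule is off by 0.5 kcal/mol, a miss within the 1.0 kcal/mol that covers eight pairs in ten; and the methyl member keeps the lower reaction energy from B3LYP/def2-SVP to B3LYP-D3(BJ)/def2-SVP.

How often such an estimate holds was counted on some computed cases of the class; for further cases it may hold less often.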